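The bonds to make in `COC(=O)[C:1]#[N+:4][N-:8]C.COC(=O)[C:3]#[N:7]>>COC(=O)[c:1]1[n:4][n:8](C)[c:3](C(=O)OC)[n:7]1` are C1-N7 and N8-C3. As drawn, from left to right, this step is a 1,3-dipolar cycloaddition of a nitrile imine to a nitrile. The nitrile imine `C[N-:8][N+:4]#[C:1]C(=O)OC` is a chain of three reacting atoms, C1, N4 and N8. C1 carries a methyl ester group and is joined to N4 by a triple bond. N4 bears the formal positive charge, and N8, which carries a methyl group, bears the formal negative charge. The nitrile `COC(=O)[C:3]#[N:7]` has a methyl ester group on C3, and C3 is joined to N7 by a triple bond. Nothing on the drawing comes apart entirely: C1-N4 and N7-C3 are triple bonds in the reactants and ring bonds in the product. The product `COC(=O)[c:1]1[n:7][c:3](C(=O)OC)[n:8](C)[n:4]1` is a neutral five-membered ring of two carbons and three nitrogens. Each ring carbon now bears a methyl ester group and two ring neighbours, N8 bears its methyl group inside the ring, and N4 and N7 carry no substituent. Both barriers are electronic energies in the gas phase, counted from the separated molecules, on geometries from B3LYP-D3(BJ)/def2-SVP. +4.8 kcal/mol: by so much this step's barrier moves from B3LYP-D3(BJ)/def2-SVP, 2.0 kcal/mol, to ωB97M-V/def2-TZVP, 6.8 kcal/mol. The 39 steps of its class computed alike show +3.8 kcal/mol in the median for that change, eight of ten between +2.6 kcal/mol and +4.9 kcal/mol: this step lies inside that span. The barrier at ωB97M-V/def2-TZVP of a next step computed alike is estimated by its barrier at B3LYP-D3(BJ)/def2-SVP with the class's median added, give or take 1.2 kcal/mol: of the steps counted, eight of ten or more bear that out. This step's own barriers, 2.0 kcal/mol at B3LYP-D3(BJ)/def2-SVP and 6.8 kcal/mol at ωB97M-V/def2-TZVP, differ by 4.8 kcal/mol; the class's median added gives a sum of 5.8 kcal/mol, 1.0 kcal/mol away: within the allowance. This step belongs to the 39 steps counted.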